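Bonds to make and break, labels on the reacting atoms: `CC(=O)[N-:4][N+:2](C)=[CH2:9].CN(C)[CH:7]=[CH2:6]>>CC(=O)[N:4]1[N:2](C)[CH2:9][C@H:7](N(C)C)[CH2:6]1`. As drawn, from left to right, this step is a 1,3-dipolar cycloaddition of an azomethine imine to an alkene. C9-C7 forms and N4-C6 forms. C9-N2 drops to a single bond, and C7-C6 drops to a single bond. The dipole `[CH2:9]=[N+:2](C)[N-:4]C(C)=O` is a chain of three atoms: N4, N2 and C9. N4 carries the formal negative charge and an acetyl group, attached through its carbonyl carbon. N2 carries the formal positive charge and a methyl group, and a single bond joins it to N4. C9 is a methylene end, double-bonded to N2. The alkene `[CH2:6]=[CH:7]N(C)C` has two different carbons: C7 bears one hydrogen and a dimethylamino group, and C6 is a methylene end. The product `CC(=O)[N:4]1[CH2:6][C@@H:7](N(C)C)[CH2:9][N:2]1C` is a neutral five-membered ring made of N4, N2, C9, C7 and C6. In it, N4 bears the acetyl group, N2 bears the methyl group, and C7, now a stereocentre, keeps its dimethylamino group and one hydrogen, with the configuration as drawn. Measured from the separated molecules, the two barriers share one level, B3LYP-D3(BJ)/def2-SVP, which also gave geometries and harmonic frequencies; each gas counts as ideal, 1 atm, 298.15 K; in this class two molecules meet at the saddle point. To reach a free energy of activation the electronic barrier is corrected for zero-point energy, for thermal enthalpy and, through minus the temperature times its change, for entropy. This step's barrier is 13.9 kcal/mol in electronic energy and 28.1 kcal/mol in free energy: a correction of +14.2 kcal/mol. At the saddle point the two partners travel and tumble as one body; the free motion that is lost shows in the entropy term, +13.6 kcal/mol by itself. Over 101 counted steps of the class: a median correction of +14.6 kcal/mol, +13.8 kcal/mol to +15.4 kcal/mol for four in five; this step's correction lies inside that range. With 14.6 kcal/mol added, the electronic barrier met the barrier in free energy within 0.8 kcal/mol in at least four of five counted steps; the same serves for a further step of the class. Checked on this step itself: 28.5 kcal/mol from the rule, 28.1 kcal/mol from the calculation, a distance of 0.4 kcal/mol, inside the margin.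

How often such an estimate holds was counted on some computed cases of the class; for further cases it may hold less often.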